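Look at the two molecules as they are drawn before you think about any energy. The first is `[CH2:3]=[N+:2]=[N-:1]`: a methylene carbon C3, a central nitrogen N2 with a formal positive charge, and a terminal nitrogen N1 with a formal negative charge. The second is `COC(=O)CN1C(=O)[CH:9]=[CH:4]C1=O`. Its double bond C9-C4 lies inside a ring of five atoms, and each of these two carbons is joined to a carbonyl group of that ring. The ring nitrogen between the two carbonyl groups carries a methylene group, and on that hangs a methyl ester.

What has to happen to reach `COC(=O)CN1C(=O)[C@@H:9]2[CH2:3][N:2]=[N:1][C@@H:4]2C1=O`? Two bonds form: C3-C9 forms, and N1-C4 forms. C9-C4 drops to a single bond, and C3-N2 drops to a single bond as well. At the saddle point the reacting atoms C3, N2, N1, C4 and C9 make up a ring of five atoms.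

Now you need an energy, and an energy needs a convention. Here it is: unless something else is named, an energy here is an electronic energy at B3LYP-D3(BJ)/def2-SVP in the gas phase, and a barrier is counted from the separated molecules. All structures, the saddle point and the minima on both sides, were optimised at B3LYP-D3(BJ)/def2-SVP; every other level is a single point on those structures.

How high is the climb to this saddle point? The optimised structures yield a barrier in electronic energy above the separated molecules at B3LYP-D3(BJ)/def2-SVP in the gas phase that comes to 0.5 kcal/mol. And what is released on the way to the product? The calculation finds a reaction energy of -35.1 kcal/mol in electronic energy between the separate, relaxed molecules of the two sides at B3LYP-D3(BJ)/def2-SVP in the gas phase.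

How does the barrier differ when you name another level? Take the levels one by one. You begin with the single point that yields a barrier in electronic energy above the separated molecules at B3LYP-D3(BJ)/def2-TZVP//B3LYP-D3(BJ)/def2-SVP in the gas phase that comes to 3.6 kcal/mol. As for the shift, in electronic energy in the gas phase, the change from B3LYP-D3(BJ)/def2-SVP to B3LYP-D3(BJ)/def2-TZVP//B3LYP-D3(BJ)/def2-SVP raises the barrier, counted from the separated molecules, by 3.1 kcal/mol. The energy of the whole step comes out as a reaction energy of -30.9 kcal/mol in electronic energy between the separate, relaxed molecules of the two sides at B3LYP-D3(BJ)/def2-TZVP//B3LYP-D3(BJ)/def2-SVP in the gas phase.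

What does the next single point on your list say of the barrier? You read a barrier in electronic energy above the separated molecules at B3LYP/6-31G(d)//B3LYP-D3(BJ)/def2-SVP in the gas phase that comes to 7.1 kcal/mol. Set against the geometry's own level, in electronic energy in the gas phase, the change from B3LYP-D3(BJ)/def2-SVP to B3LYP/6-31G(d)//B3LYP-D3(BJ)/def2-SVP raises the barrier, counted from the separated molecules, by 6.6 kcal/mol.

Two single points of one family come next. For the barrier you obtain a barrier in electronic energy above the separated molecules at M06-2X/6-31G(d)//B3LYP-D3(BJ)/def2-SVP in the gas phase that comes to 1.2 kcal/mol. In electronic energy in the gas phase, the change from B3LYP-D3(BJ)/def2-SVP to M06-2X/6-31G(d)//B3LYP-D3(BJ)/def2-SVP moves the barrier, counted from the separated molecules, by 0.7 kcal/mol, which counts as about the same. Its companion assigns the saddle point a barrier in electronic energy above the separated molecules at M06-2X/def2-TZVP//B3LYP-D3(BJ)/def2-SVP in the gas phase that comes to 5.3 kcal/mol. Here in electronic energy in the gas phase, the change from B3LYP-D3(BJ)/def2-SVP to M06-2X/def2-TZVP//B3LYP-D3(BJ)/def2-SVP raises the barrier, counted from the separated molecules, by 4.8 kcal/mol.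

One single point remains for you to look at. It assigns the step a barrier in electronic energy above the separated molecules at ωB97X-D/def2-SVP//B3LYP-D3(BJ)/def2-SVP in the gas phase that comes to 3.5 kcal/mol. Against the starting value, in electronic energy in the gas phase, the change from B3LYP-D3(BJ)/def2-SVP to ωB97X-D/def2-SVP//B3LYP-D3(BJ)/def2-SVP raises the barrier, counted from the separated molecules, by 3.0 kcal/mol. Outside that comparison, ωB97M-V/def2-TZVP, which benchmarks usually find more accurate, gives this step a barrier of 4.5 kcal/mol and a reaction energy of -40.3 kcal/mol on the same geometries.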